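I read the two reactants as drawn before anything else. The hydroxy member is `[H]/N=[CH:6]\[NH:3][C:4](O)=[C:5](C)C`, the amino member is `[H]/N=[CH:6]\[NH:3][C:4](N)=[C:5](C)C`. In each, N3 is bonded to C6 and to C4. C4 is doubly bonded to C5, and C5 carries two methyl groups. C6 carries a hydrogen and a doubly bonded imine nitrogen. The one group that varies sits on C4. C4 itself keeps all its neighbours. It stands next to N3 on one side and next to C5 on the other.

What must change? I set reactant and product side by side, taking `[H]/N=[CH:6]\[NH:3][C:4](O)=[C:5](C)C>>[H]/N=[CH:6]\[C:5](C)(C)/[C:4](O)=[N:3]\[H]` as the model. C5-C6 forms. N3-C6 breaks. N3-C4 rises to a double bond. C4-C5 drops to a single bond. The four reacting atoms N3, C4, C5 and C6 make a ring of four atoms at the saddle point. The formimidoyl carbon is bonded to nitrogen in the reactant and to carbon in the product.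

Now the expectation. The forecaster reasoned that a lone-pair group on C4 would push electron density toward C5 and would also support C4 as N3-C4 gains double-bond character. The forecaster judged nitrogen to be the stronger lone-pair donor of the two. It reasoned that the amino group should therefore stabilise the transition state more than the hydroxy group. The forecaster thought that the reactants would differ in a parallel way, but that the difference would persist in the barrier.

I need energies now, and their convention comes with them: the level is B3LYP-D3/TZVP in the gas phase and the energies are given in electronic energy, unless something else is named; a barrier is counted from the reactant as the data set optimised it on its own. The energies are the RGD1 data set's own, at B3LYP-D3/TZVP; the set assigned each saddle point to its reaction with a trained classifier and reports no path followed from any of them at a DFT level; bond orders and charges are ours, at B3LYP-D3(BJ)/def2-SVP on the data set's geometries.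

On the two barriers: the blind forecast that the amino member would have the lower barrier does not hold: the barrier in electronic energy at B3LYP-D3/TZVP in the gas phase (above the reactant as the data set optimised it on its own) for the amino member, 65.5 kcal/mol, is higher than that for the hydroxy member, 64.1 kcal/mol. From one member to the other, the calculation gives this difference: the barrier in electronic energy at B3LYP-D3/TZVP in the gas phase (above the reactant as the data set optimised it on its own) of the hydroxy member lies 1.4 kcal/mol below that of the amino member. On the size of the gap: the blind forecast of 2.5 kcal/mol for the gap by which the amino member would lie below the other, both barriers taken in electronic energy at B3LYP-D3/TZVP in the gas phase (above the reactant as the data set optimised it on its own), came out 3.9 kcal/mol too large.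

Next I look at each saddle point. A word on the quantities I use there: charges are IAO charges and bond orders are Wiberg bond orders in the IAO basis, at B3LYP-D3(BJ)/def2-SVP on the data set's geometries. The varied group stands next to C5. I ask about C5-C6 at once, and the calculation says that the share of its change in bond order that C5-C6 has made at the transition state of the amino member, 30%, is larger than that at the transition state of the hydroxy member, 24%. Then the charge on that carbon: the charge on C5 at the transition state of the hydroxy member, -0.07 e, is more positive than that at the transition state of the amino member, -0.10 e. Then the breaking bond N3-C6 and its two atoms: the two members are about the same in the share of its change in bond order that N3-C6 has made, the charge on C6 and the charge on N3, all at the transition state. Within each member I compare the two bonds at C6. In the calculation, at the transition state of the hydroxy member, N3-C6 is further along than C5-C6, and N3-C6 is further along than C5-C6 at the transition state of the amino member. On the position of the saddle point, the transition state is central in both members. What remains is the product side, where the calculation finds that the reaction energy in electronic energy at B3LYP-D3/TZVP in the gas phase (between the molecules of the two sides, each as the data set optimised it on its own) for the amino member, -1.7 kcal/mol, is higher than that for the hydroxy member, -5.3 kcal/mol.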